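Notes to self on the fork between `Cl[c:6]1o[cH:4][cH:5][cH:8]1` and `C[N:7]=[O:2]`. Same two starting molecules every time; what differs is which ring carbon takes the nitrogen, and whether the approach goes by the name endo or exo. That makes four paths.

Reading the labels: the furan carries chlorine on C6, while C4 on the other side of the ring oxygen carries a hydrogen. C8 and C5 are the two remaining ring carbons. The nitroso partner brings N7, which bears the methyl group, and O2.

In the two ortho paths the new bonds are C6-N7 and C4-O2, and nitrogen ends up on the chlorine-bearing carbon; written out, `Cl[c:6]1o[cH:4][cH:5][cH:8]1.C[N:7]=[O:2]>>C[N:7]1[C@@:6]2(Cl)O[C@H:4]([CH:5]=[CH:8]2)[O:2]1`. In the two meta paths the partner is turned round: C4-N7 forms and C6-O2 forms, and oxygen ends up on the chlorine-bearing carbon, giving `C[N:7]1[O:2][C@:6]2(Cl)[CH:8]=[CH:5][C@H:4]1O2`. In every case the reacting atoms form a ring of six atoms at the transition state. The drawn product keeps one carbon-carbon double bond, now between C5 and C8, and N7-O2 drops to a single bond. Each regiochemistry comes in an endo and an exo version, with the same bonds changing.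

Questions to carry along. Which of the two new bonds has come further at each saddle point? How far along the path does each transition state sit? How high is each barrier from the common zero, and how do the reaction energies line up?

Conventions for the bonding analysis: the charges are IAO charges and the bond orders are of Wiberg's kind, in the IAO basis, at B3LYP-D3(BJ)/def2-SVP.

Endo ortho to start with: at the transition state of the endo ortho path, C4-O2 is less advanced than C6-N7. Further, on average the two forming bonds stand at 60% of their change in bond order at the transition state of the endo ortho path, and the structure shows a synchronicity of 0.66 at the transition state of the endo ortho path.

Endo meta next: at the transition state of the endo meta path, C4-N7 is further along than C6-O2. Here on average the two forming bonds stand at 55% of their change in bond order at the transition state of the endo meta path, with a synchronicity of 0.63 at the transition state of the endo meta path.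

Exo meta: C4-N7 is further along than C6-O2 at the transition state of the exo meta path. Also, on average the two forming bonds stand at 50% of their change in bond order at the transition state of the exo meta path, with a synchronicity of 0.68 at the transition state of the exo meta path.

Exo ortho: at the transition state of the exo ortho path, C6-N7 is further along than C4-O2. In addition, on average the two forming bonds stand at 54% of their change in bond order at the transition state of the exo ortho path, and the saddle point has a synchronicity of 0.71 at the transition state of the exo ortho path.

As for position along the path, the transition state is central in all four paths.

Where does the charge sit on the chlorine-bearing carbon? The endo ortho saddle point carries a charge of 0.26 e on C6 at the transition state of the endo ortho path and a charge of -0.38 e on O2. The endo meta one carries a charge of 0.23 e on C6 at the transition state of the endo meta path and a charge of -0.39 e on O2. For exo meta I note a charge of 0.18 e on C6 at the transition state of the exo meta path, and for exo ortho a charge of 0.22 e on C6 at the transition state of the exo ortho path.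

Now energies. Convention to remember: the level is ωB97M-V/def2-TZVP//B3LYP-D3(BJ)/def2-SVP in the gas phase and the energies are given in electronic energy, unless something else is named; a barrier is counted from the separated molecules.

All four barriers side by side, in rising order of the barrier in electronic energy above the separated molecules at ωB97M-V/def2-TZVP//B3LYP-D3(BJ)/def2-SVP in the gas phase: the endo ortho path, 18.0 kcal/mol, and the endo meta path, 18.4 kcal/mol, about the same; the exo meta path, 22.3 kcal/mol, and the exo ortho path, 22.8 kcal/mol, about the same. The whole set spans a range of 4.8 kcal/mol between the lowest and the highest value of the barrier in electronic energy above the separated molecules at ωB97M-V/def2-TZVP//B3LYP-D3(BJ)/def2-SVP in the gas phase in the series.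

Endo against exo within the ortho pair: the barrier in electronic energy above the separated molecules at ωB97M-V/def2-TZVP//B3LYP-D3(BJ)/def2-SVP in the gas phase of the exo ortho path lies 4.8 kcal/mol above that of the endo ortho path. Across to the other exo path, the barrier in electronic energy above the separated molecules at ωB97M-V/def2-TZVP//B3LYP-D3(BJ)/def2-SVP in the gas phase of the exo meta path lies 4.3 kcal/mol above that of the endo ortho path.

What about the product side? The four come out as follows, in rising order of the reaction energy in electronic energy between the separate, relaxed molecules of the two sides at ωB97M-V/def2-TZVP//B3LYP-D3(BJ)/def2-SVP in the gas phase: the endo meta path, -8.8 kcal/mol, and the exo meta path, -8.8 kcal/mol, about the same; the endo ortho path, -7.6 kcal/mol, and the exo ortho path, -7.6 kcal/mol, about the same.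

For a look at the geometry's own level, the endo ortho path has a barrier on the endo ortho path of 12.4 kcal/mol in electronic energy above the separated molecules at B3LYP-D3(BJ)/def2-SVP in the gas phase. The endo meta path has a barrier on the endo meta path of 13.0 kcal/mol in electronic energy above the separated molecules at B3LYP-D3(BJ)/def2-SVP in the gas phase. The exo meta path has a barrier on the exo meta path of 15.7 kcal/mol in electronic energy above the separated molecules at B3LYP-D3(BJ)/def2-SVP in the gas phase. The exo ortho path has a barrier on the exo ortho path of 16.2 kcal/mol in electronic energy above the separated molecules at B3LYP-D3(BJ)/def2-SVP in the gas phase.

Back to the two endo paths for the verdict: the barrier in electronic energy above the separated molecules at ωB97M-V/def2-TZVP//B3LYP-D3(BJ)/def2-SVP in the gas phase of the endo meta path and that of the endo ortho path lie 0.4 kcal/mol apart, which counts as about the same. In the calculation, the endo ortho path and the endo meta path lie too close to name a winner.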